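Which groups sit on or next to the reacting atoms of `C[C@H:9]1[C:3](=[O:1])[CH2:5][CH:6]=[C:7]1c1cccc(C#N)c1>>C/[CH:9]=[C:7](/c1cccc(C#N)c1)[CH:6]=[CH2:5].[C-:3]#[O+:1]`?

As drawn, from left to right, this step is a cheletropic loss of carbon monoxide from a cyclic ketone to a diene.

C3 is the ketone carbon, double-bonded to O1 and flanked by C9 and C5. C9 bears a methyl group and one hydrogen, and it is a stereocentre as drawn. C5 is a methylene group. C7, bonded to C9, bears a phenyl ring with a cyano group in the meta position. C7 is double-bonded to C6, which carries one hydrogen and is bonded to C5.

What are the molecules on each side? The left side is a single molecule, a cyclic ketone with a ring of five carbons. The right side holds two molecules, an open-chain diene and carbon monoxide. The carbon chain of the diene runs from the methylene end C5 through C6 and C7 to C9, and the methyl group on C9 extends it by one carbon.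

Which bonds are gone, and which are new? Two bonds break, C9-C3 and C5-C3, the two ring bonds of the ketone carbon. C9-C7 rises to a double bond, C6-C5 rises to a double bond, and C7-C6 drops to a single bond. C3-O1, a double bond in the ketone, is drawn as a triple bond in carbon monoxide, with a formal negative charge on C3 and a formal positive charge on O1. C9, a stereocentre on the left, is a doubly bonded carbon with one hydrogen and the methyl group on the right.

All energies are electronic energies in the gas phase; the two levels differ in how the energy is computed, not in the structures: the geometries are those of B3LYP-D3(BJ)/def2-SVP; each reaction energy is taken between the separate, relaxed molecules of the two sides.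

The reaction energy of this step is 24.8 kcal/mol at M06-2X/def2-TZVP, 26.1 kcal/mol at ωB97M-V/def2-TZVP; that is a shift of +1.3 kcal/mol.

Within the class, over 454 counted steps, shifts run from +1.0 kcal/mol to +2.6 kcal/mol in eight cases of ten, with a median of +1.8 kcal/mol; this step, one of those counted, lies inside that span.

Given a further step of the class, the estimate of the reaction energy at ωB97M-V/def2-TZVP is the value at M06-2X/def2-TZVP plus 1.8 kcal/mol, with a margin of 0.8 kcal/mol (how far that span reaches from its median); it is the shift's spread that the margin measures: how near either level comes to the true value is another matter.

This step by the rule: 24.8 kcal/mol plus 1.8 kcal/mol comes to 26.6 kcal/mol, against 26.1 kcal/mol at ωB97M-V/def2-TZVP; the difference, 0.5 kcal/mol, is inside the margin.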